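How high is the barrier of the step `CCC[C:8]#[N+:9][C-:10](C)[CH:5]=[C:3](C)[CH3:2]>>CCC/[CH:8]=[N:9]/[C:10](C)=[CH:5]\[C:3](C)=[CH2:2]`, and how far does that number differ from one level of theory to another on one set of optimised structures?

H2-C8 has to form and H2-C2 has to break. The step drawn here, read from left to right, is a [1,6] shift of hydrogen from a methyl group, cis to the dipole on the far carbon of the vinyl group, to the nitrile carbon of a C-vinyl nitrile ylide, giving a 2-azatriene. The hydrogen starts on C2, one of the two methyl carbons on C3, and ends on C8, the carbon that carries the propyl chain. The skeleton between these two carbons is rewritten in the same step: C2-C3 rises to a double bond, C5-C10 rises to a double bond, C3-C5 drops to a single bond, and C8-N9 drops from a triple to a double bond. The reactant carries a formal positive charge on N9 and a formal negative charge on C10, and the product carries no formal charges.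

The saddle point and the minima on both sides were optimised at B3LYP-D3(BJ)/def2-SVP in the gas phase, and each of the other levels is a single point on those structures. What barrier does the level of the optimisation assign to this saddle point? What do the other levels assign to it? How large is the difference in each case, and in which direction?

Unless something else is named, an energy here is an electronic energy at B3LYP-D3(BJ)/def2-SVP in the gas phase and a barrier is counted from the reactant at its lowest located minimum. The calculation gives the step a barrier of 10.3 kcal/mol above the reactant at its lowest located minimum, in electronic energy at B3LYP-D3(BJ)/def2-SVP in the gas phase, and this is the reference for the comparison at the end. The first single point on the saddle point yields a barrier of 11.5 kcal/mol above the reactant at its lowest located minimum, in electronic energy at B3LYP/def2-SVP//B3LYP-D3(BJ)/def2-SVP in the gas phase. The second comes to a barrier of 11.6 kcal/mol above the reactant at its lowest located minimum, in electronic energy at B3LYP-D3(BJ)/def2-TZVP//B3LYP-D3(BJ)/def2-SVP in the gas phase. The third, with a new name among the methods, brings a barrier of 8.6 kcal/mol above the reactant at its lowest located minimum, in electronic energy at PBE0-D3(BJ)/def2-SVP//B3LYP-D3(BJ)/def2-SVP in the gas phase. The final pair of single points uses one further name with two basis sets, and it opens with a barrier of 13.2 kcal/mol above the reactant at its lowest located minimum, in electronic energy at M06-2X/6-31G(d)//B3LYP-D3(BJ)/def2-SVP in the gas phase. It closes with a barrier of 14.4 kcal/mol above the reactant at its lowest located minimum, in electronic energy at M06-2X/def2-TZVP//B3LYP-D3(BJ)/def2-SVP in the gas phase.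

Now the energy of the whole step, level by level in the same order. The optimised structures have a reaction energy that comes to -22.5 kcal/mol between the reactant and the product, each at its lowest located minimum, in electronic energy at B3LYP-D3(BJ)/def2-SVP in the gas phase. The first single point brings a reaction energy that comes to -23.6 kcal/mol between the reactant and the product, each at its lowest located minimum, in electronic energy at B3LYP/def2-SVP//B3LYP-D3(BJ)/def2-SVP in the gas phase. The second yields a reaction energy that comes to -23.2 kcal/mol between the reactant and the product, each at its lowest located minimum, in electronic energy at B3LYP-D3(BJ)/def2-TZVP//B3LYP-D3(BJ)/def2-SVP in the gas phase. The third has a reaction energy that comes to -22.4 kcal/mol between the reactant and the product, each at its lowest located minimum, in electronic energy at PBE0-D3(BJ)/def2-SVP//B3LYP-D3(BJ)/def2-SVP in the gas phase. The fourth comes to a reaction energy that comes to -25.4 kcal/mol between the reactant and the product, each at its lowest located minimum, in electronic energy at M06-2X/6-31G(d)//B3LYP-D3(BJ)/def2-SVP in the gas phase. The fifth closes the series with a reaction energy that comes to -25.1 kcal/mol between the reactant and the product, each at its lowest located minimum, in electronic energy at M06-2X/def2-TZVP//B3LYP-D3(BJ)/def2-SVP in the gas phase.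

That leaves the differences in the barrier, each taken against the level of the optimisation. For the first single point, in electronic energy in the gas phase, the change from B3LYP-D3(BJ)/def2-SVP to B3LYP/def2-SVP//B3LYP-D3(BJ)/def2-SVP raises the barrier, counted from the reactant at its lowest located minimum, by 1.2 kcal/mol. For the second, in electronic energy in the gas phase, the change from B3LYP-D3(BJ)/def2-SVP to B3LYP-D3(BJ)/def2-TZVP//B3LYP-D3(BJ)/def2-SVP raises the barrier, counted from the reactant at its lowest located minimum, by 1.3 kcal/mol. For the third, in electronic energy in the gas phase, the change from B3LYP-D3(BJ)/def2-SVP to PBE0-D3(BJ)/def2-SVP//B3LYP-D3(BJ)/def2-SVP lowers the barrier, counted from the reactant at its lowest located minimum, by 1.7 kcal/mol. For the fourth, in electronic energy in the gas phase, the change from B3LYP-D3(BJ)/def2-SVP to M06-2X/6-31G(d)//B3LYP-D3(BJ)/def2-SVP raises the barrier, counted from the reactant at its lowest located minimum, by 2.9 kcal/mol. For the fifth, in electronic energy in the gas phase, the change from B3LYP-D3(BJ)/def2-SVP to M06-2X/def2-TZVP//B3LYP-D3(BJ)/def2-SVP raises the barrier, counted from the reactant at its lowest located minimum, by 4.1 kcal/mol.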